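Student: Which bonds change in this ring closure, and what does its barrier come to in two kinds of calculation?

Tutor: Begin with the groups on the reacting atoms in `CC[N+:2](=[CH2:3])[C-:7](C#N)[C:6](C1CCC1)=[O:1]>>CC[N:2]1[CH2:3][O:1][C:6](C2CCC2)=[C:7]1C#N`. The step drawn here, read from left to right, is a ring closure of an acyl azomethine ylide to a 4-oxazoline. N2 carries an ethyl group and a formal positive charge, and it is double-bonded to C3, a methylene carbon. N2 is also bonded to C7, which carries a formal negative charge and a cyano group. C7 is bonded to C6, the carbonyl carbon, which bears a cyclobutyl group and is double-bonded to O1. The reacting atoms thus form an open chain, C3, N2, C7, C6, O1, with C3 and O1 at its two ends. The one new bond is C3-O1, and it closes the chain. N2-C3 drops to a single bond, C6-O1 drops to a single bond, and C7-C6 rises to a double bond. The product, `CC[N:2]1[CH2:3][O:1][C:6](C2CCC2)=[C:7]1C#N`, is a neutral five-membered ring, in which C3 now stands between N2 and O1.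

Counted from the reactant at its lowest located minimum: electronic energies, gas phase, geometries from B3LYP-D3(BJ)/def2-SVP throughout. The barrier of this step: 9.1 kcal/mol at B3LYP-D3(BJ)/def2-SVP; 7.2 kcal/mol at ωB97M-V/def2-TZVP; the move, -1.9 kcal/mol. Computed alike, 55 steps of its class show a median move of -2.0 kcal/mol; the middle eight tenths reach from -2.6 kcal/mol to -0.7 kcal/mol: this step lies inside that span. Take what B3LYP-D3(BJ)/def2-SVP gives for the barrier of a next step computed alike, add the class's median, and the result estimates the ωB97M-V/def2-TZVP barrier within an allowance of 1.3 kcal/mol: of the steps counted, eight of ten or more bear that out. The bare distance between this step's two barriers is 1.9 kcal/mol; the sum with the median, 7.1 kcal/mol, is 0.1 kcal/mol off, within the allowance. This step is not among the 55 steps counted.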